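What could the forecaster see, and what stayed out of its sight? It had the structures, the list of bonds that change, the level and the medium, and every number of the calculation was hidden from it. The reaction as drawn runs `C[N:1](C)[CH3:6].N/[CH:5]=[CH:8]\N>>C[N:1](C)[C@@H:5](N)[C@@H:8](N)[CH3:6]`. Partner A is `C[N:1](C)[CH3:6]`, which bears N1 and C6, and partner B is `N/[CH:5]=[CH:8]\N`, which bears C5 and C8. Read off the drawing, the methyl carbon C6 moves from N1 to C8, and N1 bonds to C5. C6-C8 forms, N1-C5 forms, C6-N1 breaks and C8-C5 drops to a single bond. Three things have to be known: what this costs, how far apart the atoms stand at the saddle point, and how far each bond has come there.

The forecaster judged the transfer of a saturated methyl group through a tight ring to be geometrically awkward and electronically poorly matched. It reasoned that a neutral amine nitrogen would be a poor leaving group. It argued that the two amino groups would make the alkene prefer the role of nucleophile at carbon, and that attack by nitrogen would pull against that preference. The forecaster concluded that these difficulties together would fix its figure for the barrier. For the geometry, it pictured the methyl carbon C6 between N1 and C8. It reasoned that N1-C5 would be the shorter of the two forming bonds, with an open nitrogen lone pair reaching an alkene carbon. The forecaster reasoned that the ring would force substantial reorganisation of bonds before the saddle point, and it expected a transition state of central character.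

Before any height can mean something, its terms need stating: energies are given in electronic energy at ωB97M-V/def2-TZVP//B3LYP-D3(BJ)/def2-SVP in the gas phase, unless something else is named, and a barrier is counted from the separated molecules. What does the climb consist of? One way to ask is to bend each partner into its saddle-point shape and then let the two interact. The 45.8 kcal/mol of electronic energy to distort partner A, the 47.4 kcal/mol of electronic energy to distort partner B and the electronic interaction energy of -12.8 kcal/mol between them add up to the barrier of 80.4 kcal/mol in electronic energy above the separated molecules at B3LYP-D3(BJ)/def2-SVP in the gas phase. Which partner costs the bigger share? The electronic distortion energy of partner A at B3LYP-D3(BJ)/def2-SVP in the gas phase, 45.8 kcal/mol, is smaller than that of partner B, 47.4 kcal/mol. How much does the height depend on the method? Keeping the structures of the saddle point and of the minima on both sides as B3LYP-D3(BJ)/def2-SVP gave them, the barrier in electronic energy above the separated molecules in the gas phase is 80.4 kcal/mol at B3LYP-D3(BJ)/def2-SVP, 86.1 kcal/mol at M06-2X/def2-TZVP and 85.3 kcal/mol at ωB97M-V/def2-TZVP. The blind forecast of 60.0 kcal/mol for the barrier in electronic energy above the separated molecules at ωB97M-V/def2-TZVP//B3LYP-D3(BJ)/def2-SVP in the gas phase lies 25.3 kcal/mol under the calculated value.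

Now the distances, beginning with the carbon-carbon contact. The product end offers a C6-C8 distance of 1.52 Å at the product end of the path, and the saddle point has a C6-C8 distance of 2.41 Å at the transition state. The forecast of 2.15 Å for C6-C8 is 0.26 Å shorter than the calculated value. The new carbon-nitrogen contact is next, where the path ends at an N1-C5 distance of 1.47 Å at the product end of the path and the optimised saddle point has an N1-C5 distance of 1.55 Å at the transition state. The forecast of 2.05 Å for N1-C5 is 0.50 Å longer than the calculated value. And the bond that has to go? Its two ends of the story are a C6-N1 distance of 1.45 Å at the reactant end of the path and a C6-N1 distance of 1.92 Å at the transition state.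

How much bonding remains at the saddle point? A second measure comes in, and the bond orders are of Wiberg's kind, in the IAO basis, at B3LYP-D3(BJ)/def2-SVP. The saddle point carries a C6-C8 bond order of 0.42 at the transition state, an N1-C5 bond order of 0.82 and a C6-N1 bond order of 0.52. What about the sequence of events? The path runs in one stage. Along the path N1-C5 changes before C6-C8, and along the path N1-C5 changes before C6-N1. How far has each bond come on its own scale? C6-C8 has covered 41% of the way to its product bond order at the transition state. N1-C5 has covered 84% of the way to its product bond order. C6-N1 has covered 49% of the way to its product bond order. On average the three forming and breaking bonds stand at 58% of their change in bond order. The blind forecast that the transition state would be central holds: the transition state is central.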